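`C[C@@:1](c1c(F)c(F)c(F)c(F)c1F)([CH2:7][CH:4]=[CH2:8])[CH:5]=[CH2:6]`

Notes to self. C1 is quaternary: it carries a methyl group, a pentafluorophenyl ring, a vinyl arm (C5, then terminal C6) and an allyl arm (C7, C4, then terminal C8). The step as drawn: `C[C@@:1](c1c(F)c(F)c(F)c(F)c1F)([CH2:7][CH:4]=[CH2:8])[CH:5]=[CH2:6]>>C/[C:1](c1c(F)c(F)c(F)c(F)c1F)=[CH:5]\[CH2:6][CH2:8][CH:4]=[CH2:7]`.

The step drawn here, read from left to right, is a Cope rearrangement.

C8-C6 forms between the two terminal carbons, and C7-C1 breaks. C4-C7 rises to a double bond, C1-C5 rises to a double bond, C8-C4 drops to a single bond and C5-C6 drops to a single bond. The six atoms C1, C5, C6, C8, C4 and C7 make up the ring at the transition state, a chair.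

From the structures one would expect the product to gain from its new alkene at C1, which would be trisubstituted and conjugated with the ring. The forecaster reasoned that losing the quaternary centre should help too, so the step should run distinctly downhill. The forecaster judged that the barrier should lie somewhat below that of the unsubstituted parent diene. It reasoned that the methyl and aryl groups on C1 should stabilise the breaking end of the transition state by delocalisation into the fluorinated ring. It reasoned that the quaternary carbon should relax with the lengthening of C7-C1. It assumed that the fluorines would leave this undisturbed.

Now the climb. Unless something else is named, an energy here is an electronic energy at ωB97M-V/def2-TZVP on geometries from B3LYP-D3(BJ)/def2-SVP in the gas phase and a barrier is counted from the reactant at its lowest located minimum. The calculation puts the saddle point at a barrier of 36.4 kcal/mol above the reactant at its lowest located minimum, in electronic energy at ωB97M-V/def2-TZVP//B3LYP-D3(BJ)/def2-SVP in the gas phase. On that height, the blind forecast of 30.0 kcal/mol for the barrier in electronic energy above the reactant at its lowest located minimum at ωB97M-V/def2-TZVP//B3LYP-D3(BJ)/def2-SVP in the gas phase turned out 6.4 kcal/mol too low.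

That figure is bare electronic energy, and the same saddle point can be quoted in other kinds of energy. Zero-point energy enters first, with a barrier of 35.7 kcal/mol above the reactant at its lowest located minimum, in electronic energy with zero-point energy at ωB97M-V/def2-TZVP//B3LYP-D3(BJ)/def2-SVP in the gas phase. Enthalpy brings a barrier of 35.2 kcal/mol above the reactant at its lowest located minimum, in enthalpy at ωB97M-V/def2-TZVP//B3LYP-D3(BJ)/def2-SVP in the gas phase. Free energy brings a barrier of 37.0 kcal/mol above the reactant at its lowest located minimum, in free energy (harmonic, 1 atm) at ωB97M-V/def2-TZVP//B3LYP-D3(BJ)/def2-SVP in the gas phase. With the low modes treated differently, the free energy stands at a barrier of 36.4 kcal/mol above the reactant at its lowest located minimum, in free energy (low modes after Grimme, 1 atm) at ωB97M-V/def2-TZVP//B3LYP-D3(BJ)/def2-SVP in the gas phase.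

The standard state is the reference that a free energy is quoted for: a fixed pressure for a gas, a fixed concentration for a dissolved species.

On the molar state, the harmonic free energy stands at a barrier of 37.0 kcal/mol above the reactant at its lowest located minimum, in free energy (harmonic, 1 M) at ωB97M-V/def2-TZVP//B3LYP-D3(BJ)/def2-SVP in the gas phase. The low-mode version comes to a barrier of 36.4 kcal/mol above the reactant at its lowest located minimum, in free energy (low modes after Grimme, 1 M) at ωB97M-V/def2-TZVP//B3LYP-D3(BJ)/def2-SVP in the gas phase.

Back with electronic energy, the zero of the count is a choice as well. Its other setting here brings a barrier of 34.3 kcal/mol above the minimum at the reactant end of the path, in electronic energy at ωB97M-V/def2-TZVP//B3LYP-D3(BJ)/def2-SVP in the gas phase.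

Now where the step leads. The geometry level has a reaction energy of -10.1 kcal/mol between the minima at the two ends of the path, in electronic energy at B3LYP-D3(BJ)/def2-SVP in the gas phase. The step ends with a reaction energy of -8.8 kcal/mol between the minima at the two ends of the path, in electronic energy at ωB97M-V/def2-TZVP//B3LYP-D3(BJ)/def2-SVP in the gas phase. The calculation also reaches a reaction energy of -6.8 kcal/mol between the reactant and the product, each at its lowest located minimum, in electronic energy at ωB97M-V/def2-TZVP//B3LYP-D3(BJ)/def2-SVP in the gas phase. The blind forecast of -8.5 kcal/mol for the reaction energy in electronic energy between the reactant and the product, each at its lowest located minimum at ωB97M-V/def2-TZVP//B3LYP-D3(BJ)/def2-SVP in the gas phase turned out 1.7 kcal/mol too low, which counts as a hit.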